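`C[C:5]1=[CH:9][CH:4]=[CH:8]C1.FC(F)(F)[CH:7]=[O:1]>>C[C@@:5]12C[C@@H:8]([CH:4]=[CH:9]1)[O:1][C@H:7]2C(F)(F)F`

`CO[C:5]1=[CH:9][CH:4]=[CH:8]C1.FC(F)(F)[CH:7]=[O:1]>>CO[C@:5]12C[C@H:8]([CH:4]=[CH:9]1)[O:1][C@@H:7]2C(F)(F)F`

One class holds both reactions shown: taken from left to right as drawn, either one is a hetero-Diels-Alder reaction of a diene with a heterodienophile.

The methyl member and the methoxy member have the same aldehyde on the left-hand side: its carbon C7 carries a trifluoromethyl group and is double-bonded to O1. The other molecule on the left-hand side of each member is a ring of five carbon atoms with the double bonds C5-C9 and C4-C8 and a methylene carbon between C8 and C5. The right-hand side of each reaction is one bicyclic molecule. Two bonds form, C5-C7 and C8-O1. C5-C9 drops to a single bond, as do C4-C8 and C7-O1, and C9-C4 rises to a double bond. The product holds a six-membered ring of C5, C9, C4, C8, O1 and C7, and the methylene carbon spans C5 and C8 as a one-atom bridge. The changed group is a methyl group in the methyl member and a methoxy group, attached through its oxygen, in the methoxy member. On the left-hand side it sits on C5, at one end of the double bond C5-C9. On the right-hand side it sits on the same atom, now a bridgehead bonded to C7. The group is thus attached to an atom of the new bond C5-C7 and further off from the new bond C8-O1.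

Reaction energies are ranked with their signs, the more negative being the lower, and not ranked at 1.0 kcal/mol or less apart; a reaction energy is, for both members, the difference between the separate, relaxed molecules of the two sides, left-hand side subtracted from right-hand side; structures are not part of the comparison: reactants and products are those optimised at B3LYP-D3(BJ)/def2-SVP for both levels; the four reaction energies are electronic energies, computed for the gas phase. For the reaction energy at M06-2X/def2-TZVP the calculation returns -19.0 kcal/mol for the methyl member and -14.1 kcal/mol for the methoxy member, so that the methyl member lies 4.9 kcal/mol lower. The methyl member has a reaction energy of -19.9 kcal/mol at ωB97M-V/def2-TZVP, the methoxy member one of -15.3 kcal/mol; the methyl member's reaction energy is the lower of the two, by 4.6 kcal/mol. The difference, the methoxy member's reaction energy less the methyl member's, is itself a reaction energy: that of a formal exchange, the methoxy member's reaction run forwards and the methyl member's run backwards. The methyl member's reaction energy shifts by -0.9 kcal/mol between M06-2X/def2-TZVP and ωB97M-V/def2-TZVP; the methoxy member's shifts by -1.2 kcal/mol; that takes the difference from +4.9 kcal/mol to +4.6 kcal/mol: a change of 0.3 kcal/mol. The count for this class covers 527 pairs built from 530 reactions: by size, reaction energies shift by 0.7 kcal/mol in the median and differences change by 0.2 kcal/mol; eight in ten differences change by no more than 0.5 kcal/mol; ranking is possible at M06-2X/def2-TZVP for 373 pairs: at ωB97M-V/def2-TZVP the ranking comes out the same in 354, opposite in none, too close to call in 19; this pair is part of that count. If a further pair from the class is to be judged, the difference at ωB97M-V/def2-TZVP can be put equal to the one at M06-2X/def2-TZVP, a rule that is off by 0.5 kcal/mol or less eight times out of ten; in 354 of the 373 ranked pairs the lower member stays the same; for a single reaction energy the median shift is 0.7 kcal/mol, two times the difference's 0.2 kcal/mol or more; the accuracy of either level is not what these counts test. This pair: a change of 0.3 kcal/mol in the difference, within the 0.5 kcal/mol that covers eight pairs in ten; the ranking is the same both times: the methyl member lies lower at M06-2X/def2-TZVP and at ωB97M-V/def2-TZVP.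

How often such an estimate holds was counted on some computed cases of the class; for further cases it may hold less often.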